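The ring of atoms in which the bonds change can be traced through the labels of `COC(=O)c1ccc([C:2]([S:9][CH2:8][CH:3]=[CH2:1])=[CH2:4])cc1>>COC(=O)c1ccc([C:2](=[S:9])[CH2:4][CH2:1][CH:3]=[CH2:8])cc1`. Start on the left side of the arrow. The benzene ring carries the ester group at one end and, opposite it, C2. C2 holds a terminal methylene, C4, by a double bond, and it holds the sulfur, S9, by a single bond. From S9 the chain runs to the methylene C8, then to C3 and on to C1, and a carbon-carbon double bond joins C3 to C1, with C1 as the open end. So the sulfur carries two arms: an alkene attached directly through C2, and an allyl group attached through C8.

Walk along those atoms in order: C4, C2, S9, C8, C3, C1. The two ends of that chain are both terminal alkene carbons. At the transition state these six atoms form a ring, a chair, and the calculation has C4 and C1 as the atoms that close it. C4-C1 forms, a new carbon-carbon bond. S9-C8 breaks, so the allyl arm is cut from the sulfur at the carbon that held it. One bond forms, one breaks, and the other four change order. C2-S9 rises to a double bond, while C4-C2 drops to a single bond. At the other end, C8-C3 rises to a double bond and C3-C1 drops to a single bond, so the alkene of the arm shifts along by one position and C8 becomes the terminal methylene.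

The product is `[CH2:8]=[CH:3][CH2:1][CH2:4][C:2](=[S:9])c1ccc(C(=O)OC)cc1`, an aryl thioketone and an isomer of the starting material. C2 now bears the benzene ring, the double bond to S9 and the chain, which runs C4, C1, C3, C8 and ends in an alkene.

How high is the barrier for carrying the allyl arm from sulfur to carbon?

No structure was relaxed in a solvent: each number there rests on single points at the gas-phase geometries and is set against the gas phase; energies are electronic, at B3LYP-D3(BJ)/def2-SVP, the barrier counted from the minimum at the reactant end of the path; 0.5 kcal/mol or less counts as about the same. The calculation gives this rearrangement a barrier of 18.9 kcal/mol in the gas phase. For acetonitrile, the conductor-like model lowers the barrier by 1.0 kcal/mol; SMD lowers it by 1.6 kcal/mol. The ester group keeps all its bonds as drawn. For toluene, the conductor-like model lowers the barrier by 0.5 kcal/mol; SMD lowers it by 1.1 kcal/mol: the first counts as about the same as in the gas phase. Between the two solvents in the conductor-like model the barrier differs by 0.5 kcal/mol, which counts as about the same. By charge is meant the IAO charge. The labelled atoms are the carbons C1, C2, C3, C4 and C8 and the sulfur S9 of the two arms as drawn, and at them C4-C1 forms, S9-C8 breaks, C2-S9 rises to a double bond, C8-C3 rises to a double bond, C4-C2 drops to a single bond and C3-C1 drops to a single bond. At the transition state the labelled atoms bear 0.22 e less charge, signs aside, than at the reactant end of the path. In every 100 steps computed alike whose labelled atoms bear over 0.10 e less charge, signs aside, at the transition state, acetonitrile in the conductor-like model lowers the barrier in 31, raises it in 32 and leaves it about the same in 37: this step belongs to the 31 with the lower barrier; in SMD acetonitrile lowers this step's barrier.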